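Which bonds have to break, which have to gain order, and what does each reacting atom bear on either side of `N#CC[C@H:9]1[CH2:7][O:8][C:4]1=O>>N#CC[CH:9]=[C:4]=O.[CH2:7]=[O:8]`?

As drawn, from left to right, this step is a [2+2] cycloreversion of a beta-lactone to a ketene and a carbonyl compound.

The bonds C9-C7 and O8-C4 have to break. The bonds C9-C4 and C7-O8 stay in place, and each rises to a double bond. These four bonds make up the whole ring of the reactant `N#CC[C@H:9]1[CH2:7][O:8][C:4]1=O`, a four-membered ring that runs from C9 to C7, from C7 to O8, from O8 to C4 and from C4 back to C9.

C4 is the carbonyl carbon of this cyclic ester: it carries a double bond to an oxygen outside the ring, and its two single bonds go to O8 and C9. O8 is the ring oxygen, bound to C4 and C7. C7 is a ring methylene carbon with two hydrogens, bound to O8 and C9. C9 bears one hydrogen and a side chain, a methylene carbon that ends in the cyano group. With C7, C4, the hydrogen and the side chain on it, C9 is a stereocentre, drawn with one defined configuration. The side chain and the cyano group appear unchanged on the right.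

On the right the ring is gone and two molecules stand in its place, the ketene `N#CC[CH:9]=[C:4]=O` and the carbonyl compound `[CH2:7]=[O:8]`. C4 now bears two double bonds, one to C9 and one to its oxygen, and C9 now bears the double bond, its hydrogen and the side chain. O8 now bears C7 alone, and C7 bears O8 and its two hydrogens.

Counted from the reactant at its lowest located minimum; in this class one molecule passes through the saddle point; all at B3LYP-D3(BJ)/def2-SVP in the gas phase, the geometries and harmonic frequencies too.

The energy that vibrations keep at absolute zero, the zero-point energy, differs between starting point and saddle point: that difference is added.

The barrier goes from 59.9 kcal/mol in electronic energy to 56.5 kcal/mol with zero-point energy: by -3.4 kcal/mol.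

Over 166 counted reactions of the class: a median of -3.0 kcal/mol, -3.5 kcal/mol to -2.6 kcal/mol for four in five.

Among these reactions a correction of -3.0 kcal/mol brought the electronic barrier to the one with zero-point energy, within a margin of 0.5 kcal/mol, in at least four cases in five.

What the median correction gives here, 56.9 kcal/mol, misses the computed 56.5 kcal/mol by 0.4 kcal/mol: inside the margin.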